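We begin with the drawn structures: `O(C)c1c(ccc(c1)[C:7](=O)/[CH:6]=[CH:1]/c1nc2n(c(c1)-c1ccc(OC)cc1)nc(c2)-c1ccccc1)OC.C[S-:3]>>c1(OC)c(OC)cc(cc1)/[C:7](=[CH:6]\[C@H:1](c1nc2n(c(-c3ccc(cc3)OC)c1)nc(-c1ccccc1)c2)[S:3]C)[O-]`. In the substrate, C1 is double-bonded to C6, and C6 is singly bonded to C7, the carbonyl carbon. C1 bears the fused ring system, and C7 bears the dimethoxyphenyl ring. The methanethiolate carries its negative charge on S3. In the product, S3 is bonded to C1, and the oxygen on C7 carries the negative charge. The C1-S3 bond forms, C1-C6 becomes single, C6-C7 becomes a double bond, and the bond from C7 to oxygen becomes single.

The drawing shows a conjugate addition of a thiolate to an unsaturated carbonyl compound.

Now we hear the forecaster. The forecaster was shown the structures, the changing bonds, the method and the questions, but no number. The forecaster reasoned that the fused ring would withdraw electron density and make C1 more electrophilic. It thought attack would also cost C1 its conjugation with that ring. It judged that the two methoxy groups would slightly reduce the acceptor strength of the carbonyl group. It expected the aryl ring to help delocalise the developing charge, which is probably mistaken, since resonance in the enolate puts that charge on C6 and the oxygen, not in the ring on C7. The forecaster pictured the bare thiolate strongly bound to this large molecule in the gas phase. It reasoned that the barrier would include partial loss of that binding and of the charge concentrated on sulfur. It concluded that the intrinsic barrier would stay down in the gas phase. The forecaster reasoned that a good acceptor and a reactive anion would leave the forming bond between C1 and S3 well stretched at the saddle point.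

We turn to the calculation.

The origin of the energies and coordinates is OrbMol v2, a neural network potential. The potential approximates ωB97M-V with def2-TZVPD. A small network trained on similar steps at the potential's target DFT level corrected both geometries and energies.

Gas-phase electronic energy is meant, measured from the partners' complex.

Comparing the two sides of the drawn step, we note a reaction energy that comes to 7.8 kcal/mol between the two end minima. And how high is the saddle point? The computation yields an 8.8 kcal/mol barrier. The blind forecast of 7.0 kcal/mol for the barrier was 1.8 kcal/mol too low. The barrier starts from a single conformer and arrangement of the partners, and a lower one may exist.

Next we ask about the bonds themselves. Wiberg bond orders and charges are those of GFN2-xTB. On the board we write a C1-S3 bond order of 0.46 in the transition state, a C1-C6 bond order of 1.36 and a C6-C7 bond order of 1.28. The methanethiolate has given up electron density at the transition state, and the substrate has taken up electron density at the saddle point.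

That leaves the distance between the reacting atoms. For this bond we have a C1-S3 length of 1.94 Å at the path's end and C1-S3 at 2.21 Å in the transition structure. The guess of 2.45 Å for C1-S3 came out 0.24 Å too long. In one direction, forward or back, the barrier lies near the error of the method. The saddle point lies below the separated partners.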